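Both reactions start from the same ring, `COc1ccoc1`, and both join it to an aldehyde across the same two ring carbons. The fluoro member, drawn with its labels, is `CO[c:3]1[cH:1][cH:9]o[cH:6]1.FC[CH:8]=[O:7]>>CO[C:3]1=[CH:1][C@H:9]2O[C@@H:6]1[C@H:8](CF)[O:7]2`. The aldehyde carbon C8 bonds to C6 and the aldehyde oxygen O7 bonds to C9, and these two new bonds, C6-C8 and C9-O7, are the ones that form. C3-C1 rises to a double bond, while C6-C3, C1-C9 and C8-O7 each drop to a single bond. Between C6 and C9 the product holds three bridges: the ring oxygen, the new chain through C8 and O7, and the C3-C1 unit that carries the methoxy group. In both members the reacting atoms form a ring of six atoms at the transition state, and the shape is exo.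

One group differs. The carbon bonded to C8 carries the fluoro group in `[O:7]=[CH:8]CF` and the 3-chlorophenyl group in `[O:7]=[CH:8]Cc1cccc(Cl)c1`. That carbon neither gains nor loses a bond, and the varied group stands on no reacting atom; it sits next to C8, an atom that gains one.

What does this exchange do to the barrier, and which of the two new bonds differs at the transition state? The level is ωB97M-V/def2-TZVP//B3LYP-D3(BJ)/def2-SVP in the gas phase, the energies are given in electronic energy and a barrier is counted from the separated molecules, unless something else is named. In the calculation, from the fluoro member to the 3-chlorophenyl member the barrier in electronic energy above the separated molecules at ωB97M-V/def2-TZVP//B3LYP-D3(BJ)/def2-SVP in the gas phase goes up by 2.5 kcal/mol, from 15.2 kcal/mol to 17.7 kcal/mol.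

Now the transition states. Bond orders are Wiberg bond orders in the IAO basis, at B3LYP-D3(BJ)/def2-SVP. The optimised fluoro structure has C6-C8 at 1.81 Å and C9-O7 at 2.12 Å at the transition state of the fluoro member. The 3-chlorophenyl structure has C6-C8 at 1.80 Å and C9-O7 at 2.06 Å at the transition state of the 3-chlorophenyl member. C8 is the atom beside the exchanged group, and C6-C8 is its new bond, the one to take up here. The two members are about the same in the C6-C8 distance, the mean share of their change in bond order that the two forming bonds have made and the synchronicity, all at the transition state.

Which of the two new bonds has come further within each member? C6-C8 is further along than C9-O7 at the transition state of the fluoro member, and C6-C8 is further along than C9-O7 at the transition state of the 3-chlorophenyl member. On the path as a whole, the transition state is central in both members.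

Where does each step end? Computed for the two products, the reaction energy in electronic energy between the separate, relaxed molecules of the two sides at ωB97M-V/def2-TZVP//B3LYP-D3(BJ)/def2-SVP in the gas phase for the fluoro member, -7.9 kcal/mol, is lower than that for the 3-chlorophenyl member, -6.2 kcal/mol. For a second reading of the barriers, the barrier in electronic energy above the separated molecules at B3LYP-D3(BJ)/def2-SVP in the gas phase for the 3-chlorophenyl member, 16.4 kcal/mol, is higher than that for the fluoro member, 12.8 kcal/mol.

The remaining bond is C9-O7, at the far end of the new ring from the exchanged group's neighbour C8 only by one link. In the optimised structures, C9-O7 at the transition state of the fluoro member, 2.12 Å, is longer than that bond at the transition state of the 3-chlorophenyl member, 2.06 Å.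

Does the C9-O7 distance at the transition state go along with the barrier here?

In this pair the lower barrier in electronic energy above the separated molecules at ωB97M-V/def2-TZVP//B3LYP-D3(BJ)/def2-SVP in the gas phase goes with the longer C9-O7 distance at the transition state.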